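Student: How high is the barrier of this rearrangement, and how does the answer depend on the level that is named with it?

Tutor: Begin with the ring of atoms in which the bonds change. In `C/[CH:2]=[CH:9]\[CH2:3][O:5]/[CH:4]=[CH:6]/C1CCC1` the chain runs C2, C9, C3, O5, C4, C6, and at the saddle point these reacting atoms form a ring of six atoms, in a boat shape. Read the chain off the drawing. C2 carries a methyl group and is doubly bonded to C9. C9 is joined to the methylene carbon C3, which hangs on O5. O5 is bonded to C4, and C4 is doubly bonded to C6, the carbon that bears the cyclobutyl ring.

Now close the two ends of the chain. C6-C2 forms. O5-C3 breaks. C4-O5 rises to a double bond, C3-C9 rises to a double bond, C6-C4 drops to a single bond, and C9-C2 drops to a single bond. What comes out is `C[C@H:2]([CH:9]=[CH2:3])[C@H:6](C1CCC1)[CH:4]=[O:5]`, an aldehyde with a vinyl group on C2 and two neighbouring stereocentres, C2 and C6.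

That is the step. Your question asks for an energy, and an energy needs its convention: the level is B3LYP-D3(BJ)/def2-SVP in the gas phase and the energies are given in electronic energy, unless something else is named; a barrier is counted from the reactant at its lowest located minimum. The saddle point and the minima on both sides were optimised there, and the other levels are single points on those structures.

What is open, then? What does each other level do to the barrier, in which direction, and by how much? Take the levels by their names, starting with the geometry's own functional.

With the dispersion term left off, going from B3LYP-D3(BJ)/def2-SVP to B3LYP/def2-SVP//B3LYP-D3(BJ)/def2-SVP, in electronic energy in the gas phase, raises the barrier, counted from the reactant at its lowest located minimum, by 3.6 kcal/mol. With the term kept and the basis set exchanged, going from B3LYP-D3(BJ)/def2-SVP to B3LYP-D3(BJ)/def2-TZVP//B3LYP-D3(BJ)/def2-SVP, in electronic energy in the gas phase, lowers the barrier, counted from the reactant at its lowest located minimum, by 1.7 kcal/mol.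

Next comes a different functional: going from B3LYP-D3(BJ)/def2-SVP to M06-2X/def2-TZVP//B3LYP-D3(BJ)/def2-SVP, in electronic energy in the gas phase, raises the barrier, counted from the reactant at its lowest located minimum, by 8.1 kcal/mol.

The last functional appears with both basis sets. For the one, going from B3LYP-D3(BJ)/def2-SVP to ωB97X-D/def2-SVP//B3LYP-D3(BJ)/def2-SVP, in electronic energy in the gas phase, raises the barrier, counted from the reactant at its lowest located minimum, by 7.9 kcal/mol. For the other, going from B3LYP-D3(BJ)/def2-SVP to ωB97X-D/def2-TZVP//B3LYP-D3(BJ)/def2-SVP, in electronic energy in the gas phase, raises the barrier, counted from the reactant at its lowest located minimum, by 6.3 kcal/mol.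

With the shifts in hand, the barriers themselves can be set side by side: keeping the structures of the saddle point and of the minima on both sides as B3LYP-D3(BJ)/def2-SVP gave them, the barrier in electronic energy above the reactant at its lowest located minimum in the gas phase is 31.0 kcal/mol at B3LYP-D3(BJ)/def2-SVP, 34.6 kcal/mol at B3LYP/def2-SVP, 29.2 kcal/mol at B3LYP-D3(BJ)/def2-TZVP, 39.1 kcal/mol at M06-2X/def2-TZVP, 38.9 kcal/mol at ωB97X-D/def2-SVP and 37.3 kcal/mol at ωB97X-D/def2-TZVP.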